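`C=C/[CH:5]=[N+:6](/C)[CH2-:1].CO[C:4]#[C:2]C>>C=C[C@@H:5]1[N:6](C)[CH2:1][C:2](C)=[C:4]1OC`

`C=C/[CH:5]=[N+:6](/C)[CH2-:1].C[C:2]#[C:4]C(F)(F)F>>C=C[C@H:5]1[N:6](C)[CH2:1][C:2](C)=[C:4]1C(F)(F)F`

One class holds both reactions shown: taken from left to right as drawn, either one is a 1,3-dipolar cycloaddition of an azomethine ylide to an alkyne.

The single change between the two structures is the group on C4: a methoxy group in the methoxy member, a trifluoromethyl group in the trifluoromethyl member. On the left-hand side of each reaction stand two molecules. One is the azomethine ylide, common to both members: C5 carries a vinyl group and is double-bonded to N6, N6 carries a methyl group and a formal positive charge, and C1 is a methylene end with a formal negative charge. The other is an alkyne, with a triple bond C4-C2 and a methyl group on C2. On the right-hand side stands one molecule, a ring of five atoms: C5, N6, C1, C2 and C4. Two bonds are new, C5-C4 and C1-C2. None of the left-hand bonds is gone; C5-N6 is single on the right-hand side, C4-C2 is double, and the formal charges on N6 and C1 are absent. The changed group sits on C4 on both sides, directly on an atom whose bonds change: on an alkyne carbon on the left-hand side, on a ring carbon of the double bond on the right-hand side. In the methoxy member its oxygen is the atom bonded to C4, in the trifluoromethyl member its carbon.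

A difference of 1.0 kcal/mol or less is too close to call; above that, the lower reaction energy is the more negative or less positive one; either member's reaction energy is a difference between the separate, relaxed molecules of the two sides: right-hand side less left-hand side; the structures of reactants and products were optimised once, at B3LYP-D3(BJ)/def2-SVP, and their harmonic frequencies come from that level too; the level B3LYP-D3(BJ)/def2-SVP and the gas phase are common to the four reaction energies; the zero-point-corrected energy of a molecule is its electronic energy together with what its harmonic vibrations hold at absolute zero.

In electronic energy, -83.3 kcal/mol is computed as the reaction energy of the methoxy member, -81.1 kcal/mol as that of the trifluoromethyl member: a difference of 2.2 kcal/mol, and the methoxy member lies lower.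

In the zero-point-corrected energy the reaction energy of the methoxy member is -78.5 kcal/mol and that of the trifluoromethyl member -76.4 kcal/mol; the difference comes to 2.1 kcal/mol, and the lower value belongs to the methoxy member.

On paper, the trifluoromethyl member's reaction forwards and the methoxy member's backwards add up to an exchange, whose energy is the trifluoromethyl member's reaction energy less the methoxy member's.

The shifts from electronic energy to the zero-point-corrected energy are +4.8 kcal/mol (the methoxy member) and +4.7 kcal/mol (the trifluoromethyl member); that takes the difference from +2.2 kcal/mol to +2.1 kcal/mol: a change of 0.1 kcal/mol.

Within the class (545 counted pairs from 374 reactions), one reaction energy shifts by 4.8 kcal/mol and a pair's difference by 0.3 kcal/mol (median sizes); in eight pairs out of ten the difference changes by 0.7 kcal/mol at most; for the 468 pairs that can be ranked in electronic energy, the ranking in the zero-point-corrected energy is the same in 458, reversed in none and too close to call in 10; this pair was itself counted.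

If a further pair from the class is to be judged, the difference in electronic energy serves as the estimate in the zero-point-corrected energy, to within 0.7 kcal/mol eight times out of ten; of the 468 ranked pairs the ranking survives in 458; single reaction energies are shifted at least twice as much, 4.8 kcal/mol against 0.3 kcal/mol in the median; what is measured is the change of the kind of energy, not the error of the harmonic treatment.

This pair's own difference changes by 0.1 kcal/mol between the two settings, within the rule's 0.7 kcal/mol; the ranking is the same both times: the methoxy member lies lower in electronic energy and in the zero-point-corrected energy.

How often such an estimate holds was counted on some computed cases of the class; for further cases it may hold less often.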